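The bonds to be made and broken, named by their atom labels, are read from `O=C1CC[N+:7](=[CH2:4])[N-:8]1.C1CC([CH:1]=[CH2:3])C1>>O=C1CC[N:7]2[CH2:4][CH2:3][C@@H:1](C3CCC3)[N:8]12`. As drawn, from left to right, this step is a 1,3-dipolar cycloaddition of an azomethine imine to an alkene. On the left stands a five-membered ring of a carbonyl carbon, two methylene carbons and two adjacent nitrogens. N7 carries the positive charge and a double bond to the exocyclic methylene carbon C4. N8 carries the negative charge and is bonded to N7 and to the carbonyl carbon. The partner is an alkene with a cyclobutyl group on one end: C1 bears that group and one hydrogen, and C3 is a terminal methylene carbon. On the product side C4-C3 forms, joining the exocyclic methylene carbon to the terminal alkene carbon, and N8-C1 forms, joining the negatively charged nitrogen to the substituted alkene carbon. C4-N7 drops to a single bond and C3-C1 drops to a single bond; no pair of atoms is parted. The product is a neutral bicycle with no formal charges. It holds two five-membered rings that share one nitrogen-nitrogen bond. C1 is a stereocentre in the product, carrying the cyclobutyl group, one hydrogen, N8 and C3. One set of geometries, optimised at B3LYP-D3(BJ)/def2-SVP, serves both levels; the energies are electronic, in the gas phase; a reaction energy is the difference between the separate, relaxed molecules of the two sides. For this step the calculation gives a reaction energy of -44.3 kcal/mol at M06-2X/def2-TZVP and of -47.4 kcal/mol at ωB97M-V/def2-TZVP: a shift of -3.1 kcal/mol. Within the class, over 494 counted steps, the median shift is -2.9 kcal/mol and eight of ten fall between -3.5 kcal/mol and -2.4 kcal/mol; this step is among those counted and lies inside that span. For a further step of this class, its reaction energy at M06-2X/def2-TZVP less 2.9 kcal/mol stands for the one at ωB97M-V/def2-TZVP, allowing 0.6 kcal/mol (how far that span reaches from its median); such a margin covers the move from one level to the other and says nothing of the error left at the second. For this step the rule yields -44.3 kcal/mol less 2.9 kcal/mol, that is -47.2 kcal/mol; the calculation at ωB97M-V/def2-TZVP has -47.4 kcal/mol; the two values lie 0.2 kcal/mol apart, inside the margin; taken over unchanged, the value at M06-2X/def2-TZVP would lie 3.1 kcal/mol from the one at ωB97M-V/def2-TZVP.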